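An oxazole ring sits on one carbon of a four-membered lactone, and the ring's carbonyl group stands two atoms along from that carbon: `O=[C:8]1[CH2:1][C@@H:6](c2ncco2)[O:7]1>>O=[C:8]=[CH2:1].c1coc([CH:6]=[O:7])n1`.

The step drawn here, read from left to right, is a [2+2] cycloreversion of a beta-lactone to a ketene and a carbonyl compound.

The reactant, `O=[C:8]1[CH2:1][C@@H:6](c2ncco2)[O:7]1`, holds its lactone ring in the sequence C8, C1, C6, O7, with O7 bonded back to C8. C8 is the carbonyl carbon: it carries the oxygen outside the ring, and with O7 it makes up the ester group. C1 is a plain methylene, with two hydrogens and no other substituent. C6 is the stereocentre of the molecule and bears one hydrogen and the oxazole. That five-membered ring holds one nitrogen, one oxygen and three carbons, and it is joined to C6 through the carbon that lies between its nitrogen and its oxygen. The two remaining carbons of the oxazole carry one hydrogen each. O7 has no substituent beyond its two ring bonds.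

The left side of the drawing holds one molecule, the right side two. Two bonds break, C1-C6 and O7-C8, and they share no atom. Nothing in the oxazole ring changes between the two sides. C1-C8 rises to a double bond, and C6-O7 rises to a double bond.

The lactone ring is gone, and its four atoms now stand in two molecules. One is the ketene `[CH2:1]=[C:8]=O`, where C8 bears two double bonds, one to its old carbonyl oxygen and one to the methylene end C1. The other is the aldehyde `[O:7]=[CH:6]c1ncco1`, where O7 is the new carbonyl oxygen on C6, and C6 is a stereocentre no longer.

Counted from the reactant at its lowest located minimum; in this class one molecule passes through the saddle point; all at B3LYP-D3(BJ)/def2-SVP, geometries and harmonic frequencies too, as an ideal gas at 298.15 K and 1 atm.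

A Gibbs free energy of activation adds to the electronic barrier the changes in zero-point energy, thermal enthalpy and, times minus the temperature, entropy.

The barrier goes from 52.3 kcal/mol in electronic energy to 48.9 kcal/mol in free energy: by -3.4 kcal/mol.

One molecule keeps its translation and nearly all its rotation: the entropy term alone comes to -0.6 kcal/mol.

166 reactions of the class are counted: their median correction is -3.4 kcal/mol, and four of five run from -4.2 kcal/mol to -2.7 kcal/mol; here it lies inside that range.

For a further reaction of the class: its electronic barrier less 3.4 kcal/mol, margin 0.8 kcal/mol: enough in at least four of five counted reactions.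

52.3 kcal/mol less 3.4 kcal/mol leaves 48.9 kcal/mol; computed: 48.9 kcal/mol; the gap, 0.0 kcal/mol, lies inside the margin. On the same geometries the more reliable ωB97M-V/def2-TZVP gives this step an electronic barrier of 59.9 kcal/mol.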